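The forecaster saw the drawn structures, the bonds that change, the level, the medium and what was asked; it saw no number of the calculation. The reaction as drawn is `C[Si](C)(C)c1cccc(-[c:5]2[n:1][s:6][c:4](=O)[o:8]2)c1>>C[Si](C)(C)c1cccc([C:5]#[N+:1][S-:6])c1.O=[C:4]=[O:8]`. The step drawn here, read from left to right, is a loss of carbon dioxide from a 1,3,4-oxathiazol-2-one to a nitrile sulfide. The five-membered ring of the reactant runs from C5 through N1, S6, C4 and O8 back to C5. C4 carries a second oxygen outside the ring. C5 carries a phenyl ring with a trimethylsilyl group in the meta position. The phenyl ring stays whole on both sides of the arrow, and the trimethylsilyl group stays attached to it. Two ring bonds break, C5-O8 and S6-C4. The product side shows C5 and N1 joined by a triple bond, with a formal positive charge on N1 and a formal negative charge on S6. C4 leaves with O8 and its other oxygen as carbon dioxide.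

The forecaster thought that the two breaking bonds would differ in character. The forecaster argued that S6-C4 was a long and polarizable sulfur-acyl bond and that the ring would give it up most readily. At the saddle point this bond should be stretched well toward separation. The forecaster judged C5-O8 to be a stronger carbon-oxygen bond on a carbon conjugated with the aryl ring. That bond should lag and be only moderately stretched. The forecaster assumed that the meta trimethylsilyl group would act as a mild spectator. The barrier should therefore lie close to that of the parent aryl system. The forecaster pictured the nitrile sulfide as a high-energy dipole and carbon dioxide as a very stable molecule. It reasoned that the enthalpy change would be near zero to mildly uphill and that the entropy of fragmentation would help the free energy. The forecaster concluded that the saddle point would sit roughly midway, neither like the reactant nor fully fragmented.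

For the energies that follow, barriers are counted from the reactant at its lowest located minimum; unless something else is named they are given in free energy (low modes after Grimme, 1 M), in the gas phase, at ωB97M-V/def2-TZVP//B3LYP-D3(BJ)/def2-SVP. The passage from the ring to the two fragments costs a 37.9 kcal/mol barrier in free energy (low modes after Grimme, 1 M) above the reactant at its lowest located minimum at ωB97M-V/def2-TZVP//B3LYP-D3(BJ)/def2-SVP in the gas phase. The blind forecast of 31.0 kcal/mol for the barrier in free energy (low modes after Grimme, 1 M) above the reactant at its lowest located minimum at ωB97M-V/def2-TZVP//B3LYP-D3(BJ)/def2-SVP in the gas phase was 6.9 kcal/mol too low. The finished step comes out with a reaction energy of 9.2 kcal/mol in free energy (low modes after Grimme, 1 M) between the separate, relaxed molecules of the two sides at ωB97M-V/def2-TZVP//B3LYP-D3(BJ)/def2-SVP in the gas phase.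

The optimised saddle point carries a single imaginary frequency of 405i cm-1, and the path runs in one stage. The ring starts with C5-O8 at 1.37 Å at the reactant end of the path, and the saddle point has C5-O8 at 2.05 Å at the transition state. The forecast of 1.90 Å for C5-O8 was 0.15 Å too short, which counts as a hit. On the sulfur side of the ring the calculation has S6-C4 at 1.79 Å at the reactant end of the path, and the saddle point shows S6-C4 at 2.18 Å at the transition state. The forecast of 2.40 Å for S6-C4 was 0.22 Å too long.

The electronic side of the step comes next, and its measures need defining: charges are IAO charges and bond orders are Wiberg bond orders in the IAO basis, at B3LYP-D3(BJ)/def2-SVP. The sulfur atom of the ring shows 0.35 e on S6 at the reactant end of the path, then 0.11 e on S6 at the transition state. The ring oxygen shows -0.30 e on O8 at the reactant end of the path, then -0.44 e on O8 at the transition state. The two ring bonds under attack stand at C5-O8 with a bond order of 0.27 and S6-C4 with a bond order of 0.53. Among the bonds that stay, the saddle point shows C5-N1 with a bond order of 2.22 and C4-O8 with a bond order of 1.54. Along the path C5-O8 changes before S6-C4. Turning to the motion itself, of the stretching of the two breaking bonds in the imaginary mode, C5-O8 makes up 60%. C5-O8 has made 74% of its change in bond order at the transition state, and S6-C4 has made 49% of its change in bond order. The forecaster's guess that C5-O8 would lag behind S6-C4 does not hold. On average the two breaking bonds stand at 62% of their change in bond order. The blind forecast that the transition state would be central does not hold: the saddle point is late.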